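`O=c1o[cH:6][cH:8][cH:4][cH:3]1.C1CC1[CH:2]=[CH2:5]>>O=C1O[C@@H:6]2[CH:8]=[CH:4][C@H:3]1[C@@H:2](C1CC1)[CH2:5]2`

`O=c1o[cH:6][cH:8][cH:4][cH:3]1.c1coc([CH:2]=[CH2:5])n1>>O=C1O[C@H:6]2[CH:8]=[CH:4][C@@H:3]1[C@H:2](c1ncco1)[CH2:5]2`

Taken from left to right as drawn, each of the two reactions is a Diels-Alder reaction of a 2-pyrone with an alkene.

The cyclopropyl member and the oxazol-2-yl member share one partner on the left-hand side, the pyrone `O=c1[cH:3][cH:4][cH:8][cH:6]o1`, whose ring carbons are, in ring order, C3 next to the carbonyl carbon, C4, C8, and C6 next to the ring oxygen. Beside it stands an alkene with a terminal methylene carbon C5 and a substituted carbon C2: `[CH2:5]=[CH:2]C1CC1` in the cyclopropyl member, `[CH2:5]=[CH:2]c1ncco1` in the oxazol-2-yl member. The right-hand side of each reaction is one molecule, `O=C1O[C@@H:6]2[CH:8]=[CH:4][C@H:3]1[C@@H:2](C1CC1)[CH2:5]2` and `O=C1O[C@H:6]2[CH:8]=[CH:4][C@@H:3]1[C@H:2](c1ncco1)[CH2:5]2` respectively. C3-C2 forms, and C6-C5 forms. No bond breaks. C2-C5 drops to a single bond, C3-C4 drops to a single bond, C8-C6 drops to a single bond, and C4-C8 rises to a double bond. A six-membered carbocycle now stands on the right-hand side, spanned by the lactone bridge. The one group that is changed stands on C2, an atom whose bonds change, on both sides of each reaction. It is the cyclopropyl group in the cyclopropyl member and the oxazol-2-yl group in the oxazol-2-yl member, the latter attached through the ring carbon between its oxygen and its nitrogen. On the right-hand side, C2 carries that group and is joined to C3 and C5.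

What is compared throughout is the reaction energy at B3LYP-D3(BJ)/def2-SVP in the gas phase; neither kind of energy has structures of its own: structures and harmonic frequencies are those of B3LYP-D3(BJ)/def2-SVP; lower means more negative or less positive, and a lower member is named only where the two differ by more than 1.0 kcal/mol; both reaction energies are defined alike: the difference between the separate, relaxed molecules of the two sides, with the left-hand side subtracted; zero-point correction means adding, for each molecule, the energy that its harmonic vibrations keep at absolute zero.

The reaction energies in electronic energy are -25.6 kcal/mol (the cyclopropyl member) and -23.8 kcal/mol (the oxazol-2-yl member): a difference of 1.8 kcal/mol, and the cyclopropyl member lies lower.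

In the zero-point-corrected energy the reaction energy of the cyclopropyl member is -20.8 kcal/mol and that of the oxazol-2-yl member -19.3 kcal/mol; the two differ by 1.5 kcal/mol, with the cyclopropyl member the lower.

The difference, the oxazol-2-yl member's reaction energy less the cyclopropyl member's, is itself a reaction energy: that of a formal exchange, the oxazol-2-yl member's reaction run forwards and the cyclopropyl member's run backwards.

The step from electronic energy to the zero-point-corrected energy changes the reaction energy of the cyclopropyl member by +4.8 kcal/mol and that of the oxazol-2-yl member by +4.5 kcal/mol; with its sign, the difference is +1.8 kcal/mol before and +1.5 kcal/mol after the change, 0.3 kcal/mol apart.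

For 168 counted pairs from 123 reactions of the class, the median sizes are 4.7 kcal/mol for the shift of a reaction energy and 0.2 kcal/mol for the change of a difference; in eight pairs out of ten the change stays at 0.3 kcal/mol or less; a lower member can be named in electronic energy in 118 pairs: in the zero-point-corrected energy the same member is lower in 109, the other in none, and the call is too close in 9; this pair was itself counted for the class.

If a pair is a new one of this class, the difference in electronic energy is kept as the estimate in the zero-point-corrected energy, with 0.3 kcal/mol either way covering eight cases out of ten; in 109 of the 118 ranked pairs the lower member stays the same; one reaction energy alone shifts by 4.7 kcal/mol in the median, at least double the 0.2 kcal/mol of a difference; the 0.3 kcal/mol reflects how the differences scatter, not how accurate the harmonic treatment is.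

The rule, applied to this pair, misses by 0.3 kcal/mol, within the 0.3 kcal/mol allowed; in electronic energy as in the zero-point-corrected energy, the lower reaction energy belongs to the cyclopropyl member.

How often such an estimate holds was counted on some computed cases of the class; for further cases it may hold less often.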